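I start with the drawing. The azide is `CC[N:1]=[N+:3]=[N-:4]`. An ethyl group sits on N1. N3 stands in the middle of the chain and carries the formal plus charge. N4 is the open end, with the formal minus charge. The alkyne is `COC[C:5]#[CH:8]`. C5 carries the methoxymethyl group, and C8 carries a hydrogen. The two ends of the azide differ, and the two carbons of the alkyne differ too. That gives a fork, and I write out both branches.

One way, N1 bonds to C5 and N4 bonds to C8. I call this the substituted carbon at substituted nitrogen path. It closes to `CC[n:1]1[n:3][n:4][cH:8][c:5]1COC`, where the ethyl group and the methoxymethyl group stand on neighbouring ring atoms. The other way, N1 bonds to C8 and N4 bonds to C5. This is the substituted carbon at terminal nitrogen path, and it closes to `CCn1cc(COC)nn1`. Each product holds a five-membered ring of three nitrogens and two carbons. Each path forms two bonds. The fork is settled.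

Which branch should have the lower barrier? One would expect two effects to pull against each other. The forecaster mistook N4 for the nucleophilic end, which in an azide is the substituted nitrogen, and reasoned that the alkyne would polarise to make C8 the better site for N4. From that premise, the forecaster reasoned that this effect alone would pair N4 with C8 and N1 with C5. The forecaster argued that the path with N1 at C5 would bring the ethyl and methoxymethyl groups into one corner of the transition state. The other path would keep them apart. The forecaster assumed that weak inductive pull from the oxygen would weaken the electronic preference. Still mistaking N4 for the nucleophilic end, it reasoned that this pull would also make C5 more open to attack by N4. The forecaster expected that the substituted carbon at terminal nitrogen path would have the lower barrier, and it guessed a figure for the gap.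

I fix the terms before any energy: unless the sentence names something else, read every energy as electronic energy at ωB97M-V/def2-TZVP on geometries from B3LYP-D3(BJ)/def2-SVP in the gas phase and every barrier as measured from the separated molecules. The blind forecast that the substituted carbon at terminal nitrogen path would have the lower barrier does not hold: the barrier in electronic energy above the separated molecules at ωB97M-V/def2-TZVP//B3LYP-D3(BJ)/def2-SVP in the gas phase on the substituted carbon at substituted nitrogen path, 16.9 kcal/mol, is lower than that on the substituted carbon at terminal nitrogen path, 18.0 kcal/mol. In the calculation, the barrier in electronic energy above the separated molecules at ωB97M-V/def2-TZVP//B3LYP-D3(BJ)/def2-SVP in the gas phase of the substituted carbon at terminal nitrogen path lies 1.1 kcal/mol above that of the substituted carbon at substituted nitrogen path. For the size of that gap, the blind forecast of 1.2 kcal/mol for the gap by which the substituted carbon at terminal nitrogen path would lie below the other, both barriers taken in electronic energy above the separated molecules at ωB97M-V/def2-TZVP//B3LYP-D3(BJ)/def2-SVP in the gas phase, came out 2.3 kcal/mol too large. The substituted carbon at substituted nitrogen path is favoured over the substituted carbon at terminal nitrogen path, of the paths computed.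

Now I go to the saddle points themselves. On each path the reacting atoms form a ring of five atoms. I need one definition before I speak of progress: by bond order is meant the Wiberg bond order in the IAO basis, at B3LYP-D3(BJ)/def2-SVP.

I take the substituted carbon at substituted nitrogen path. The optimised structure has lengths of 2.21 Å for N1-C5 and 2.15 Å for N4-C8 at the transition state of the substituted carbon at substituted nitrogen path. At the transition state of the substituted carbon at substituted nitrogen path, N4-C8 and N1-C5 are about equally far along.

I turn to the other branch. Its optimised structure has lengths of 2.17 Å for N1-C8 and 2.22 Å for N4-C5 at the transition state of the substituted carbon at terminal nitrogen path. At the transition state of the substituted carbon at terminal nitrogen path, N1-C8 and N4-C5 are about equally far along.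

Where do these saddle points lie along their paths? The transition state is early in both paths. Setting the two side by side, the two paths are about the same in the mean share of their change in bond order that the two forming bonds have made and the synchronicity, all at the transition state.

I look next at the two closed rings. The reaction energy in electronic energy between the separate, relaxed molecules of the two sides at ωB97M-V/def2-TZVP//B3LYP-D3(BJ)/def2-SVP in the gas phase on the substituted carbon at substituted nitrogen path, -77.7 kcal/mol, and that on the substituted carbon at terminal nitrogen path, -76.8 kcal/mol, are about the same.

One last check, on the same two saddle points: the barrier in electronic energy above the separated molecules at B3LYP-D3(BJ)/def2-SVP in the gas phase on the substituted carbon at substituted nitrogen path, 10.2 kcal/mol, is lower than that on the substituted carbon at terminal nitrogen path, 12.4 kcal/mol.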